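How high is the barrier when a fluoroaryl group passes from boron to palladium on a formally zwitterionic complex? The step under review is `[Pd+:4](<-[P:3](C1CCCCC1)(C1CCCCC1)C1CCCCC1)(<-[OH:6][B-:5]1([c:1]2ccc(F)cc2)OCCO1)[c:2]1cn2cc(nc2c(N)n1)-c1ccccc1>>[Pd:4](<-[OH:6][B:5]1OCCO1)([c:2]1nc(c2nc(cn2c1)-c1ccccc1)N)(<-[P:3](C1CCCCC1)(C1CCCCC1)C1CCCCC1)[c:1]1ccc(F)cc1`. The drawing shows a transmetalation from a bound boronate. Pd4 carries a fused heteroaryl group through C2, a ring system with a bridgehead nitrogen, an amino group and a phenyl group, and it also carries the hydroxyl oxygen O6, which sits on B5 as well. P3 belongs to tricyclohexylphosphine. B5 holds O6, the oxygens of a glycol ring, and the fluoroaryl group through C1. At the start C1 is bound to B5 and already reaches the fourth site on Pd4. Energies and coordinates were obtained with OrbMol v2, which is a neural network potential.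

The forecaster began from the drawing and took the cationic metal to be square-planar, with C2 opposite O6 and the phosphine opposite C1, which it judged to lean on the metal through a loose contact. It reasoned that the anionic boron had already made its bond to the fluoroaryl group long and electron-rich, and that the aryl group needed only to slide across while O6 stayed as a bridge. It thought the small ring of palladium, oxygen, boron and carbon at the saddle point moderately strained, but it counted on the electrophilic metal and the nucleophilic boronate carbon to keep the barrier low, and it gave the para fluorine only a mild role. At the saddle point it pictured the ipso carbon bridging both atoms, nearly bound to palladium with its bond to boron well stretched. For the end it saw the cation-anion pair collapse into a neutral diaryl palladium complex, with a strong metal-carbon bond replacing a weakened boron-carbon bond and with boron gaining pi donation from oxygen. It set against this a weak O6 donor opposite C2 and some crowding of the aryl groups by the phosphine, and it still judged the step clearly downhill.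

Barriers count from the starting minimum, as gas-phase electronic energy, if nothing else is said. The calculation yields a barrier of 14.0 kcal/mol in electronic energy and a free energy barrier of 13.8 kcal/mol at 298 K (low modes treated after Grimme). The barrier is that of one starting conformer. The forecast of 11.0 kcal/mol for the barrier in electronic energy turned out 3.0 kcal/mol too low. The geometry comes next. C1 leaves B5 for Pd4. At the top Pd4-C1 is 2.14 Å; it is 2.33 Å at the outset and 2.03 Å at the finish. The guess for the forming bond at the saddle point, 2.22 Å, turned out 0.08 Å too long. At the outset C1-B5 is 1.64 Å, at the top 2.01 Å. On the breaking bond at the saddle point the forecaster offered 1.95 Å, which is 0.06 Å too short. B5-O6 measures 1.46 Å at the top, against 1.56 Å at the outset and 1.38 Å at the finish. Pd4-O6 passes from 2.14 Å at the outset to 2.18 Å at the top. At the top the four atoms on Pd4 pair off, C1 across from P3 and O6 across from C2. At the top the angle C2-Pd4-O6 comes to 169°; it is 172° at the outset and 170° at the finish. At the top Pd4-P3 stands at 2.34 Å; it is 2.27 Å at the outset and 2.42 Å at the finish. The potential aims to copy ωB97M-V with def2-TZVPD. At the finish Pd4 holds both aryl groups through C1 and C2, together with P3 and O6, and B5 is neutral, with O6 and the glycol oxygens around it. The step ends 1.8 kcal/mol above its start in electronic energy. In free energy at 298 K the end lies at 1.7 kcal/mol against the start. That leaves 12.2 kcal/mol in electronic energy for the reverse step. On the end minus the start in electronic energy the forecaster said -20.0 kcal/mol, which is 21.8 kcal/mol too low. The earlier and later steps of the cycle were not calculated.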